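In the reaction `N#CC[N:3]=[N+:6]=[N-:2].C[C:7]#[C:8]C1CCCC1>>C[c:7]1[n:2][n:6][n:3](CC#N)[c:8]1C1CCCC1`, two bonds have to be made, N3-C8 and N2-C7, and no bond is drawn as breaking. The step drawn here, read from left to right, is a 1,3-dipolar cycloaddition of an azide to an alkyne. The azide `N#CC[N:3]=[N+:6]=[N-:2]` is a chain of three nitrogen atoms: N3 carries a methylene group that ends in the cyano group, N6 is the central nitrogen and N2 is the terminal one. The alkyne `C[C:7]#[C:8]C1CCCC1` has its triple bond between C7 and C8; C7 bears a methyl group and C8 bears a cyclopentyl group. In the reactants, N3 and C8 stand in separate molecules, as do N2 and C7. The two new bonds join the two ends of the nitrogen chain to the two ends of the triple bond. The product `C[c:7]1[n:2][n:6][n:3](CC#N)[c:8]1C1CCCC1` contains a five-membered ring of three nitrogen atoms and two carbon atoms, with the methyl, cyclopentyl and cyanomethyl substituents outside the ring. The cyclopentyl group stands on the ring carbon bonded to N3, and the methyl group on the ring carbon bonded to N2. The cyanomethyl group stays on N3, and N6 lies between N3 and N2 in the ring. Two other bonds deserve a look: C8-C7 is a triple bond in the alkyne and a ring bond in the product, and N6-N2 is a double bond in the azide and a ring bond in the product.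

In what follows, energies are given in electronic energy at B3LYP-D3(BJ)/def2-SVP in the gas phase and a barrier is counted from the complex of the two partners, unless something else is named. Likewise, by bond order is meant the Wiberg bond order in the IAO basis, by charge the IAO charge. The pairs to watch are N3 with C8 and N2 with C7. In the calculation, the point at 3% of the stretch of the path in which the bonds change has an electronic energy at B3LYP-D3(BJ)/def2-SVP in the gas phase of 14.4 kcal/mol above the complex of the two partners, with 2.50 Å for N3-C8 (bond order 0.07), 2.47 Å for N2-C7 (0.08). Where does the transition state lie? The transition state is reached at 27% of the stretch of the path in which the bonds change. How far have the two forming bonds changed there? At the transition state the two forming bonds stand, on average, at 21% of their change in bond order; under 40% counts as early and over 60% as late, so it is early; the per cent of the stretch measures something else, the place on the way. How high is the barrier? The climb comes out as a barrier of 19.2 kcal/mol at B3LYP-D3(BJ)/def2-SVP in the gas phase, in electronic energy, above the complex of the two partners, beside a barrier of 23.3 kcal/mol at ωB97M-V/def2-TZVP//B3LYP-D3(BJ)/def2-SVP in the gas phase, in electronic energy, above the complex of the two partners. The path runs in one stage. Then the same atoms, N3 with C8 and N2 with C7, are the ones to look at. The point at 74% of the stretch of the path in which the bonds change has an electronic energy at B3LYP-D3(BJ)/def2-SVP in the gas phase of 17.9 kcal/mol below the complex of the two partners, with 1.80 Å for N3-C8 (bond order 0.85), 1.47 Å for N2-C7 (1.09). At 74% of that stretch the path is not yet at its end: the energy there lies 49.3 kcal/mol above the minimum at the product end of the path. The calculation gives a -67.2 kcal/mol reaction energy at B3LYP-D3(BJ)/def2-SVP in the gas phase, in electronic energy, between the minima at the two ends of the path.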